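Let us begin with what the forecaster had in front of it: the two structures, the bonds that change, the level, the medium and the question. It had no number from the calculation at all. We draw on the board what it saw: `C[C:6]#[N+:2][CH2-:4].COc1ccccc1[C:1]#[C:3]C>>COc1ccccc1[C:1]1=[C:3](C)[C:6](C)=[N:2][CH2:4]1`. As drawn, from left to right, this step is a 1,3-dipolar cycloaddition of a nitrile ylide to an alkyne. Partner A is `[CH2-:4][N+:2]#[C:6]C`, which bears N2, C4 and C6, and partner B is `C[C:3]#[C:1]c1ccccc1OC`, which bears C1 and C3.

Let us read the drawing atom by atom. In partner A, N2 is bonded to both C6 and C4. C6 carries a methyl group and is joined to N2 by a triple bond. C4 is a methylene end with the formal negative charge, and N2 has the formal positive one. In partner B, C1 and C3 share the triple bond; C1 carries the methoxyphenyl ring and C3 a methyl group. Two bonds form, C6-C3 and C4-C1, and the product has a ring of five atoms: C1, C3, C6, N2 and C4. In the product C3-C1 is drawn as a double bond, and so is C6-N2.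

The forecaster reasoned that the highest occupied orbital of partner A would push into the vacant orbital of partner B. It expected C4 to carry the largest coefficient in that orbital (probably a mistake, since in such a nitrile ylide the largest usually lies on the nitrile carbon, C6), and it concluded that C4-C1 should be considerably more advanced than C6-C3 at the transition state. It expected the aryl ring on C1 to help a bond forming there, which is probably also mistaken, since such a ring usually favours bonding at the far carbon, C3. The forecaster judged alkynes to be somewhat less eager partners than alkenes, and it thought that substituents on both C1 and C3 would raise the cost a little. It expected the reactivity of partner A to keep the barrier low. The forecaster expected a strongly exothermic step with two new sigma bonds, and that should place the transition state early, with long forming bonds and little distortion of partner B. It guessed a value for the barrier and a distance for each forming bond. It expected C4-C1 to be the shorter of the two and the transition state to be early.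

Now we turn to the calculation, and we take the energies along the path. The level is ωB97M-V/def2-TZVP//B3LYP-D3(BJ)/def2-SVP in the gas phase and the energies are given in electronic energy, unless something else is named; a barrier is counted from the separated molecules. The path has a single stage, and the saddle point carries a single imaginary frequency of 317i cm-1. The climb comes out as a barrier of 9.4 kcal/mol in electronic energy above the separated molecules at ωB97M-V/def2-TZVP//B3LYP-D3(BJ)/def2-SVP in the gas phase. The blind forecast of 9.0 kcal/mol for the barrier in electronic energy above the separated molecules at ωB97M-V/def2-TZVP//B3LYP-D3(BJ)/def2-SVP in the gas phase lies 0.4 kcal/mol under the calculated value and counts as a hit. For the whole step the calculation gives a reaction energy of -95.4 kcal/mol in electronic energy between the separate, relaxed molecules of the two sides at ωB97M-V/def2-TZVP//B3LYP-D3(BJ)/def2-SVP in the gas phase.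

We go through the geometry of the saddle point bond by bond. Take the bond between the two carbons that bear methyl groups: the optimised structure has C6-C3 at 2.35 Å at the transition state. The forecast of 2.60 Å for C6-C3 is 0.25 Å longer than the calculated value. On the methylene side of the forming ring we find C4-C1 at 2.59 Å. The forecast of 2.25 Å for C4-C1 is 0.34 Å shorter than the calculated value. Side by side, C4-C1 at the transition state, 2.59 Å, is longer than C6-C3, 2.35 Å. The forecast that C4-C1 would be the shorter of the two does not hold. For scale, we set beside these C6-C3 at 1.48 Å at the product end of the path and C4-C1 at 1.51 Å.

A distance is one thing, and the amount of bonding is another, so we need a measure of it. By bond order is meant the Wiberg bond order in the IAO basis, by charge the IAO charge, at B3LYP-D3(BJ)/def2-SVP. The two forming bonds carry a C6-C3 bond order of 0.23 at the transition state and a C4-C1 bond order of 0.17. Within the partners we read a C6-N2 bond order of 2.07, a C3-C1 bond order of 2.50 and a C4-N2 bond order of 1.49. We look next at the motion itself: C6-C3 makes up 46% of the stretching of the two forming bonds in the imaginary mode, and C4-C1 makes up 55% of the stretching of the two forming bonds in the imaginary mode.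

Where does that leave the two new bonds on the way from the partners to the ring? C6-C3 has made 22% of its change in bond order at the transition state, and C4-C1 has made 17% of its change in bond order. At the transition state, C6-C3 and C4-C1 are about equally far along. The forecast that C4-C1 would be considerably more advanced does not hold. On average the two forming bonds stand at 19% of their change in bond order at the transition state. The blind forecast that the transition state would be early holds: this is an early transition state.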